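The bonds that have to be made and altered in `C[c:5]1o[c:6](O)[cH:3][c:4]1N>>C[C@@:5]12O[C@:6]1(O)[CH:3]=[C:4]2N` all lie among C3, C4, C5 and C6. This step is classed by the bonds that change in it: a carbon-carbon bond forms, an aromatic carbon-carbon bond becomes a double bond, two aromatic carbon-carbon bonds become single bonds and two aromatic carbon-oxygen bonds become single bonds; the other members are steps that start from one molecule, taken from a public data set and computed anew, that share this pattern. For the class it counts which bonds change and which of them share an atom, nothing else in the molecule; no member has more than 10 non-hydrogen atoms. The reactant `C[c:5]1o[c:6](O)[cH:3][c:4]1N` is a furan, a five-membered ring in which the ring oxygen links C5 and C6. C5 carries a methyl group, C6 a hydroxy group, C3 one hydrogen and C4 an amino group. As drawn, the ring holds two carbon-carbon double bonds, C6-C3 and C5-C4, joined by the single bond C4-C3. The new bond C6-C5 forms between the two carbons attached to the ring oxygen. C6-C3 drops to a single bond, C5-C4 drops to a single bond, and C4-C3 rises to a double bond. The product `C[C@@:5]12O[C@:6]1(O)[CH:3]=[C:4]2N` has two new rings that share the C6-C5 bond: a three-membered ring of C5, C6 and the oxygen, and a four-membered ring of C3, C4, C5 and C6. C5 now bears the methyl group, the oxygen, C4 and C6, while C6 bears the hydroxy group, the oxygen, C3 and C5. Barriers from the minimum at the reactant end of the path, in electronic energy, in the gas phase, on geometries optimised at B3LYP-D3(BJ)/def2-SVP. 79.4 kcal/mol at B3LYP-D3(BJ)/def2-SVP, 77.9 kcal/mol at ωB97M-V/def2-TZVP: this step's barrier moves by -1.5 kcal/mol between the two. Eight of ten of the 61 steps of its class computed alike show a move between -3.2 kcal/mol and -1.2 kcal/mol, with a median of -2.3 kcal/mol: this step lies inside that span. Add the class's median to a barrier at B3LYP-D3(BJ)/def2-SVP: in eight of ten or more of these steps the sum lay within 1.1 kcal/mol of the barrier at ωB97M-V/def2-TZVP; on a next step of the class allow for as much. This step's own barriers, 79.4 kcal/mol at B3LYP-D3(BJ)/def2-SVP and 77.9 kcal/mol at ωB97M-V/def2-TZVP, differ by 1.5 kcal/mol; adding the median gives 77.1 kcal/mol and leaves 0.8 kcal/mol: within the allowance. The 61 steps counted include this step.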